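On the left stand two partners. In `COC(=O)C[C:6]#[N+:8][S-:9]`, C6 carries a methylene group that leads to a methyl ester. C6 is joined to N8 by a triple bond, and N8 in turn is bonded to S9. N8 bears a formal positive charge and S9 a formal negative charge. In `C/[N:4]=[CH:2]/CC(F)(F)F`, C2 carries one hydrogen and a methylene group capped by a trifluoromethyl group, and N4, doubly bonded to C2, carries a methyl group. The reaction as drawn is `COC(=O)C[C:6]#[N+:8][S-:9].C/[N:4]=[CH:2]/CC(F)(F)F>>COC(=O)C[C:6]1=[N:8][S:9][N:4](C)[C@@H:2]1CC(F)(F)F`. As drawn, from left to right, this step is a 1,3-dipolar cycloaddition of a nitrile sulfide to an imine. This way round is one of two ways in which these two partners could add; calculation alone does not settle which way such partners take in an experiment.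

Two bonds form: C6-C2 and S9-N4. C2-N4 drops to a single bond. C6-N8 is drawn triple on the left and double on the right. The product holds a five-membered ring. Walking round this ring gives the sequence C2, N4, S9, N8, C6. N4 keeps its methyl group, C2 keeps its fluorinated side chain, and C6 keeps the side chain with the ester. These two carbon side chains now stand on neighbouring ring atoms, and C2 is drawn as a stereocentre. The product as drawn is neutral at every atom.

For the path that comes next, unless the sentence names something else, read every energy as electronic energy at B3LYP-D3(BJ)/def2-SVP in the gas phase and every barrier as measured from the complex of the two partners. Throughout, the charges are IAO charges and the bond orders are of Wiberg's kind, in the IAO basis. The atoms to look at are the two pairs that become bonded, C6 with C2 and S9 with N4. What separates them on the climb? In the calculation, 24% of the way along the stretch of the path in which the bonds change, the electronic energy at B3LYP-D3(BJ)/def2-SVP in the gas phase lies 16.6 kcal/mol above the complex of the two partners; C6-C2 measures 2.33 Å (bond order 0.16), S9-N4 measures 2.66 Å (0.14).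

Where does the transition state lie? The transition state comes at 40% of the stretch of the path in which the bonds change. How high does it stand? The calculation gives a barrier of 19.5 kcal/mol above the complex of the two partners, in electronic energy at B3LYP-D3(BJ)/def2-SVP in the gas phase, beside a barrier of 22.6 kcal/mol above the complex of the two partners, in electronic energy at ωB97M-V/def2-TZVP//B3LYP-D3(BJ)/def2-SVP in the gas phase. How far have the bond changes come at that saddle point? Judged by how far the bond changes have come at the transition state, 36% on average (under 40% early, over 60% late), the transition state is early; the per cent of the stretch says where it lies on the way, which is another measure. The path runs in one stage.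

Beyond the saddle point, attention stays on the same four atoms, C6, C2, S9 and N4. Next, 49% of the way along the stretch of the path in which the bonds change, the electronic energy at B3LYP-D3(BJ)/def2-SVP in the gas phase lies 18.3 kcal/mol above the complex of the two partners; C6-C2 measures 1.98 Å (bond order 0.53), S9-N4 measures 2.48 Å (0.42). The path goes on beyond the point at 49% of that stretch: the energy there is still 37.8 kcal/mol above the minimum at the product end of the path. The calculation finds a reaction energy of -19.5 kcal/mol between the minima at the two ends of the path, in electronic energy at B3LYP-D3(BJ)/def2-SVP in the gas phase. B3LYP-D3(BJ)/def2-SVP puts this step's reaction energy too high: on the same geometries ωB97M-V/def2-TZVP gives -30.7 kcal/mol.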